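What sits on or next to the reacting atoms, before anything is computed? Only the drawings can answer that, and the acetamido member can stand for all: `CC(=O)N[c:1]1o[cH:5][cH:2][cH:4]1.C[N:8]=[O:7]>>CC(=O)N[C@:1]12O[C@H:5]([CH:2]=[CH:4]1)[O:7][N:8]2C`. C1 of the furan carries the group that varies, and C5, on the other side of the ring oxygen, carries a hydrogen. C4 and C2 lie between them along the carbon side of the ring. The nitroso partner `C[N:8]=[O:7]` brings N8, with its methyl group, and O7.

Which bonds must change? C1-N8 and C5-O7 are the two new bonds, and C1, C4, C2, C5, O7 and N8 form a ring of six atoms at the transition state. As drawn, C1-C4 and C2-C5 drop to single bonds, C4-C2 rises to a double bond, and N8-O7 drops to a single bond.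

What differs? The group on C1, and the atom that joins it to the ring sorts the members into three sets. That atom is oxygen in `COc1ccco1`, nitrogen in `CC(=O)Nc1ccco1` and sulfur in `CSc1ccco1`. A carbon of the ethyl group stands there in `CCc1ccco1`. A halogen sits directly on the ring in `Clc1ccco1` and `Brc1ccco1`. Each group thus stands on the very atom that takes up N8.

What would one expect from these structures? The forecaster reasoned that the barrier would depend chiefly on how electron-rich the furan was. The forecaster argued that the methoxy group would be the strongest donor and would give the lowest barrier. The acetamido group should come next because the acetyl group would weaken the donation from nitrogen. The methylthio group should come third because sulfur would donate less effectively. The forecaster judged that the ethyl group would be only a weak donor and would stand fourth. The halogens should sit highest because they would make the furan less nucleophilic; the forecaster thought that the chloro member would lie below the bromo member.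

How high are the barriers, then? What follows is electronic energy at ωB97M-V/def2-TZVP on geometries from B3LYP-D3(BJ)/def2-SVP in the gas phase wherever nothing else is named, with each barrier counted from the separated molecules. As to the sequence of the six, the blind forecast that the barriers would rise in the order the methoxy member, the acetamido member, the methylthio member, the ethyl member, the chloro member and the bromo member holds as far as the calculation tells them apart: in rising order of the barrier in electronic energy above the separated molecules at ωB97M-V/def2-TZVP//B3LYP-D3(BJ)/def2-SVP in the gas phase: the methoxy member, 13.0 kcal/mol; the acetamido member, 14.7 kcal/mol; the methylthio member, 16.4 kcal/mol, and the ethyl member, 16.7 kcal/mol, about the same; the chloro member, 18.0 kcal/mol, and the bromo member, 18.4 kcal/mol, about the same. Over the series the calculation spans a range of 5.4 kcal/mol between the lowest and the highest value of the barrier in electronic energy above the separated molecules at ωB97M-V/def2-TZVP//B3LYP-D3(BJ)/def2-SVP in the gas phase in the series.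

A sequence alone leaves open what else changes alongside it. Start with the reaction energies. In the calculation, in rising order of the reaction energy in electronic energy between the separate, relaxed molecules of the two sides at ωB97M-V/def2-TZVP//B3LYP-D3(BJ)/def2-SVP in the gas phase: the methoxy member, -11.2 kcal/mol; the acetamido member, -8.8 kcal/mol; the chloro member, -7.6 kcal/mol, and the methylthio member, -6.9 kcal/mol, and the bromo member, -6.7 kcal/mol, and the ethyl member, -6.7 kcal/mol, about the same. Does the reaction energy go along with the barrier here?

Among the six members, in every pair that differs in both, the lower barrier in electronic energy above the separated molecules at ωB97M-V/def2-TZVP//B3LYP-D3(BJ)/def2-SVP in the gas phase goes with the lower reaction energy between the separate, relaxed molecules of the two sides; in four further pairs the barrier differs though the reaction energy does not.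

The transition states themselves remain to be examined, beginning with the distance C1-N8. Across the optimised structures, in rising order of the length of C1-N8 at the transition state: the bromo member, 1.60 Å, and the chloro member, 1.61 Å, about the same; the methoxy member, 1.67 Å, and the ethyl member, 1.68 Å, about the same; the acetamido member, 1.72 Å, and the methylthio member, 1.72 Å, about the same. Does that distance go along with the barrier here?

Among the six members, in nine of the eleven pairs that differ in both, the lower barrier in electronic energy above the separated molecules at ωB97M-V/def2-TZVP//B3LYP-D3(BJ)/def2-SVP in the gas phase goes with the longer C1-N8 distance at the transition state, in the other two with the shorter; in two further pairs the barrier differs though that distance does not.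

One more measure is needed for single members. By bond order is meant the Wiberg bond order in the IAO basis, at B3LYP-D3(BJ)/def2-SVP. Take the methylthio member, whose saddle point has C1-N8 at 1.72 Å and C5-O7 at 2.02 Å at the transition state of the methylthio member. There, C1-N8 has made 70% of its change in bond order, and C5-O7 has made 41% of its change in bond order. The transition state of the methylthio member is central.

One member is thin evidence. The bromo member gets the same questions. Its saddle point has C1-N8 at 1.60 Å and C5-O7 at 2.07 Å at the transition state of the bromo member. C1-N8 has made 81% of its change in bond order, and C5-O7 has made 40% of its change in bond order. The transition state of the bromo member is late.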